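`CC(=O)O[C@:7]1(C)[CH2:9][CH:2]=[N:3]1>>CC(=O)O/[C:7](C)=[N:3]/[CH:2]=[CH2:9]`

`C[C@:7]1(c2cc(F)cc(F)c2)[CH2:9][CH:2]=[N:3]1>>C/[C:7](c1cc(F)cc(F)c1)=[N:3]\[CH:2]=[CH2:9]`

One class holds both reactions shown: taken from left to right as drawn, either one is a four-electron ring opening of a 1-azetine.

The two structures differ at a single place: C7 carries an acetoxy group in the acetoxy member and a 3,5-difluorophenyl group in the 3,5-difluorophenyl member. On the left-hand side of each reaction stands a four-membered ring of three carbons and one nitrogen. In that ring, C7 is a saturated carbon joined to N3 and C9, C9 is a methylene carbon joined to C2, and C2 carries a double bond to N3. On the right-hand side the ring is gone, and an open chain runs from C7 through N3 and C2 to C9, a terminal methylene carbon. In both members, C9-C7 breaks. C2-N3 drops to a single bond. N3-C7 rises to a double bond, and C9-C2 rises to a double bond. The changed group stands directly on C7, an atom whose bonds change, on both sides: on a ring carbon on the left-hand side and on the carbon of the new N3-C7 double bond on the right-hand side. The acetoxy group is bound there through an oxygen, the 3,5-difluorophenyl group through a ring carbon, with its two fluorines further off.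

Lower means more negative or less positive, and a lower member is named only where the two differ by more than 1.0 kcal/mol; the four numbers rest on the structures optimised at B3LYP-D3(BJ)/def2-SVP; a reaction energy is, for both members, the difference between the reactant and the product, each at its lowest located minimum, left-hand side subtracted from right-hand side; neither the kind of energy nor the medium changes: each number is an electronic reaction energy in the gas phase.

For the reaction energy at B3LYP/def2-SVP the calculation returns -11.6 kcal/mol for the acetoxy member and -13.5 kcal/mol for the 3,5-difluorophenyl member; the two differ by 1.9 kcal/mol, with the 3,5-difluorophenyl member the lower.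

At B3LYP-D3(BJ)/def2-SVP, -10.4 kcal/mol is computed as the reaction energy of the acetoxy member, -12.0 kcal/mol as that of the 3,5-difluorophenyl member, so that the 3,5-difluorophenyl member lies 1.6 kcal/mol lower.

The difference, the 3,5-difluorophenyl member's reaction energy less the acetoxy member's, is what a formal exchange would cost or give: the 3,5-difluorophenyl member's reaction forwards together with the acetoxy member's backwards.

The shifts from B3LYP/def2-SVP to B3LYP-D3(BJ)/def2-SVP are +1.2 kcal/mol (the acetoxy member) and +1.5 kcal/mol (the 3,5-difluorophenyl member); that takes the difference from -1.9 kcal/mol to -1.6 kcal/mol: a change of 0.3 kcal/mol.

From 336 reactions of this class 399 pairs were formed and counted: one reaction energy shifts by 1.0 kcal/mol and a pair's difference by 0.3 kcal/mol (median sizes); in eight pairs out of ten the difference changes by 0.7 kcal/mol at most; a lower member can be named at B3LYP/def2-SVP in 312 pairs: at B3LYP-D3(BJ)/def2-SVP the same member is lower in 297, the other in 1, and the call is too close in 14; this pair is part of that count.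

For one more pair from the class, carry the difference at B3LYP/def2-SVP over unchanged; eight times out of ten the difference at B3LYP-D3(BJ)/def2-SVP lies within 0.7 kcal/mol of that; the ranking is kept in 297 of 312 ranked pairs; single reaction energies are shifted at least twice as much, 1.0 kcal/mol against 0.3 kcal/mol in the median; the counts compare one setting with the other and give no verdict on either level.

This pair's own difference changes by 0.3 kcal/mol between the two settings, within the rule's 0.7 kcal/mol; the 3,5-difluorophenyl member stays the lower member, at B3LYP/def2-SVP and at B3LYP-D3(BJ)/def2-SVP.

How often such an estimate holds was counted on some computed cases of the class; for further cases it may hold less often.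

The reaction energies are better taken from ωB97M-V/def2-TZVP, which on the same geometries gives -4.7 kcal/mol for the acetoxy member and -4.9 kcal/mol for the 3,5-difluorophenyl member. By those values the two reaction energies are too close to rank.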